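Let us read the drawing before anything else. The reactant is `CC(=O)N(C)[C:5](N)([OH:7])[CH2:1]C`. C5 is a saturated carbon with four different neighbours: an amino group, the nitrogen of an acetylated methylamino group, the hydroxyl oxygen O7, and C1, the methylene carbon of an ethyl group. H7 sits on O7. On the product side we have `CC(=O)N(C)[C:5](N)=[O:7]` and `C[CH3:1]`, two separate molecules.

Which bonds have to change? C5-C1 breaks, O7-H7 breaks, and C1-H7 forms. C5-O7 is drawn single in the reactant and rises to a double bond in the product. The reacting atoms C5, C1, H7 and O7 make a ring of four atoms at the saddle point.

What would one say from the drawing alone? The forecaster reasoned that the two nitrogen lone pairs next to C5 let that carbon take up positive charge. It reasoned that the bond to the ethyl group could therefore stretch a great deal, with C1 expected to take on carbanion-like character. The forecaster pictured the hydroxyl oxygen feeding electron density toward C5, and it thought that the proton would be drawn over to C1 only as a response. The cleavage of the carbon-carbon bond should then be the more advanced change, and the hydrogen was expected to stay closer to oxygen than to carbon. On the height, the forecaster argued that the four-membered ring and the awkward hydrogen transfer to a saturated carbon would keep the barrier up, but it expected the nitrogens to bring it down compared with a plain alcohol.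

Now the geometry. The calculation gives a saddle point with C1-H7 at 1.60 Å and O7-H7 at 1.12 Å and C5-C1 at 2.38 Å at the transition state. On the breaking bond to hydrogen: the forecast of 1.25 Å for O7-H7 came out 0.13 Å too long, which counts as a hit. On the breaking bond between the carbons: the forecast of 2.20 Å for C5-C1 came out 0.18 Å too short.

How far has each bond come? We need a word on definitions here: the bond orders are of Wiberg's kind, in the IAO basis and the charges are IAO charges, at B3LYP-D3(BJ)/def2-SVP on the data set's geometries. On the carbon-carbon bond, C5-C1 has made 74% of its change in bond order at the transition state, and on the hydroxyl bond, O7-H7 has made 43% of its change in bond order. For the new bond, C1-H7 has made 28% of its change in bond order. On the two breaking bonds set side by side: the blind forecast that C5-C1 would be further along than O7-H7 at the transition state holds: at the transition state, C5-C1 is further along than O7-H7. The bond orders themselves tell us that the bond order of C5-C1 at the transition state, 0.25, is smaller than that of O7-H7, 0.49. The carbon-oxygen bond of the ring shows a bond order of 1.11 for C5-O7 at the transition state.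

Where does the charge sit in this four-membered ring? The calculation gives C1 with a charge of -0.58 e and C5 with a charge of 0.52 e. Across the ring it gives O7 with a charge of -0.58 e and H7 with a charge of 0.32 e.

Which side does the saddle point look like? Averaged, the three forming and breaking bonds have made 48% of their change in bond order on average, and this is a central transition state.

Only now do we ask how high. For the energies, the level is B3LYP-D3/TZVP in the gas phase and the energies are given in electronic energy, unless something else is named; a barrier is counted from the reactant as the data set optimised it on its own. The RGD1 data set gives the energies, at B3LYP-D3/TZVP; ours, on the set's geometries, are the bond orders and charges, at B3LYP-D3(BJ)/def2-SVP; the set assigned the saddle point to this reaction with a trained classifier, and it reports no path followed from it at a DFT level. For the forward direction the calculation gives a barrier in electronic energy at B3LYP-D3/TZVP in the gas phase (above the reactant as the data set optimised it on its own) that comes to 74.2 kcal/mol. On that height: the blind forecast of 55.0 kcal/mol for the barrier in electronic energy at B3LYP-D3/TZVP in the gas phase (above the reactant as the data set optimised it on its own) came out 19.2 kcal/mol too low. Comparing the two sides, the calculation gives a reaction energy in electronic energy at B3LYP-D3/TZVP in the gas phase (between the molecules of the two sides, each as the data set optimised it on its own) that comes to -13.9 kcal/mol. For the way back, from the acetylated urea and ethane, it gives a reverse barrier in electronic energy at B3LYP-D3/TZVP in the gas phase (above the separate products, each as the data set optimised it on its own) that comes to 88.2 kcal/mol.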